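Take the bonds that have to be made and broken in `C1CCC([NH2+:7][BH3-:6])C1.C[CH:9]=[O:3]>>C1CCC([NH:7][BH2:6])C1.C[CH2:9][OH:3]`. The step drawn here, read from left to right, is a transfer of two hydrogens from an amine borane to a carbonyl group. Which bonds are new on the right, do you think? H7-O3 forms, and H6-C9 forms. And which are gone? H7-N7 breaks, and B6-H6 breaks. Now look at the carbonyl group, where C9-O3 drops to a single bond. Now, what are you starting from? The amine borane has a cyclopentyl group on N7, and N7 also bears H7, one further hydrogen and B6. B6 carries H6 and two further hydrogens. You can read a formal plus charge on N7 and a formal minus charge on B6. The carbonyl partner is acetaldehyde, in which C9 bears a methyl group and one hydrogen. What do you have on the right? One product is ethanol: C9 now holds the former H6 along with its own hydrogen and its methyl group, and O3 holds the former H7 as a hydroxyl group. The other is a neutral aminoborane: N7 has three neighbours, the ring carbon, one hydrogen and B6, and B6 has N7 and two hydrogens. By reaction energy is meant the difference between the separate, relaxed molecules of the two sides; the geometries come from B3LYP-D3(BJ)/def2-SVP and stay the same at both levels; all energies are electronic energies in the gas phase. The reaction energy of this step is -23.1 kcal/mol at M06-2X/def2-TZVP, -20.8 kcal/mol at ωB97M-V/def2-TZVP, a shift of +2.3 kcal/mol. Over 296 counted steps of this class, the median shift is +2.3 kcal/mol, with eight of ten between +2.0 kcal/mol and +2.7 kcal/mol; this step is among those counted and lies inside that span. For a further step in this class, add 2.3 kcal/mol to the value at M06-2X/def2-TZVP, and the result estimates its reaction energy at ωB97M-V/def2-TZVP; the margin is 0.4 kcal/mol, that span's farthest reach from its median; what the margin covers is the shift's spread among the counted steps, not the error of either level. Worked on this step, -23.1 kcal/mol plus 2.3 kcal/mol makes -20.8 kcal/mol: the value at ωB97M-V/def2-TZVP, to the tenth.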